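The bonds to make and break come straight off the drawing: `[CH2:4]=[S+:3][O-:2].C[C:7]#[C:6]CO>>C[C:7]1=[C:6](CO)[CH2:4][S:3][O:2]1`. Two bonds form, C4-C6 and O2-C7. As drawn, no bond breaks outright. C4-S3 drops to a single bond, and C6-C7 goes from a triple bond to a double bond.

On the left we have three atoms in a row, C4, S3 and O2, with a formal positive charge on S3 and a formal negative charge on O2. C4 is a methylene end. On the right we have the alkyne: C7 carries a methyl group and C6 carries a hydroxymethyl group. Each end of the three-atom chain meets one alkyne carbon, C4 at C6 and O2 at C7. The product ring holds five atoms: O2, S3, C4, C6 and C7. In that ring we draw no formal charges, and C6-C7 is a double bond.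

The step drawn here, read from left to right, is a 1,3-dipolar cycloaddition of a sulfine (a thiocarbonyl oxide) to an alkyne.

Now the questions for the board. How high is the barrier from these two molecules to the saddle point? When one of us quotes that barrier, which number is it, and what has been fixed to get it? How far does the number move if the structures stay put and only the level changes? And where does the step end up?

Let us fix the convention, so that we all mean the same thing. Unless something else is named, an energy here is an electronic energy at ωB97M-V/def2-TZVP on geometries from B3LYP-D3(BJ)/def2-SVP in the gas phase and a barrier is counted from the separated molecules. In those terms, the step has a 21.1 kcal/mol barrier at ωB97M-V/def2-TZVP//B3LYP-D3(BJ)/def2-SVP in the gas phase, in electronic energy, above the separated molecules.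

Now we leave every structure where it stands and change only the level of theory. Keeping the structures of the saddle point and of the minima on both sides as B3LYP-D3(BJ)/def2-SVP gave them, the barrier in electronic energy above the separated molecules in the gas phase is 11.0 kcal/mol at B3LYP-D3(BJ)/def2-SVP, 17.9 kcal/mol at B3LYP-D3(BJ)/def2-TZVP, 21.0 kcal/mol at M06-2X/def2-TZVP, 10.6 kcal/mol at PBE0-D3(BJ)/def2-SVP and 21.1 kcal/mol at ωB97M-V/def2-TZVP.

Let us read these against the level that built the structures. With B3LYP-D3(BJ)/def2-SVP as the reference, B3LYP-D3(BJ)/def2-TZVP//B3LYP-D3(BJ)/def2-SVP gives a barrier, counted from the separated molecules, that is 6.9 kcal/mol higher, in electronic energy in the gas phase. We keep the same yardstick for the next entry on the board. With B3LYP-D3(BJ)/def2-SVP as the reference, M06-2X/def2-TZVP//B3LYP-D3(BJ)/def2-SVP gives a barrier, counted from the separated molecules, that is 10.0 kcal/mol higher, in electronic energy in the gas phase. One comparison remains. With B3LYP-D3(BJ)/def2-SVP as the reference, PBE0-D3(BJ)/def2-SVP//B3LYP-D3(BJ)/def2-SVP moves the barrier, counted from the separated molecules, by no more than 0.4 kcal/mol, in electronic energy in the gas phase: the two values count as about the same.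

That leaves the far end of the path, the closed ring. The step has a reaction energy of -55.9 kcal/mol at B3LYP-D3(BJ)/def2-SVP in the gas phase, in electronic energy, between the minima at the two ends of the path. It also has a reaction energy of -46.2 kcal/mol at ωB97M-V/def2-TZVP//B3LYP-D3(BJ)/def2-SVP in the gas phase, in electronic energy, between the minima at the two ends of the path.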